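On the diene `[CH2:3]=[CH:4]/[CH:1]=[CH:2]/Cl` the chlorine stands on the terminal carbon C2, and the other terminal carbon, C3, is an unsubstituted methylene end, with C1 and C4 as the two inner carbons. In the aldehyde `[O:9]=[CH:6]Cc1ccc(Br)cc1`, the partner of the 4-bromophenyl member, the carbonyl carbon C6 carries one hydrogen and the carbonyl oxygen O9, and its third neighbour is a methylene carbon that bears the varied group. Every member of the series has this diene and this arrangement at C6.

For the 4-bromophenyl member the whole change is drawn as `Cl/[CH:2]=[CH:1]/[CH:4]=[CH2:3].Brc1ccc(C[CH:6]=[O:9])cc1>>Cl[C@@H:2]1[CH:1]=[CH:4][CH2:3][O:9][C@H:6]1Cc1ccc(Br)cc1`. Two bonds form in the same step: C2-C6 forms between the chlorine-bearing end and the carbonyl carbon, and C3-O9 forms between the methylene end and the carbonyl oxygen. C6-O9 drops to a single bond, C2-C1 and C4-C3 each drop to a single bond, and C1-C4 rises to a double bond. The product ring, as drawn, has six atoms: C2, C1, C4, C3, O9 and C6. C2 keeps its chlorine, and C6 keeps its methylene carbon and the group on it.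

The members differ only in that group, one saturated carbon away from C6. Five members carry a halogenated phenyl ring. In the 4-bromophenyl and 4-fluorophenyl members the halogen stands para to the ring carbon attached to the methylene. The 3-fluorophenyl member has its fluorine meta to that carbon, and the 3,5-difluorophenyl member has fluorine at both meta positions. In the pentafluorophenyl member every remaining ring carbon bears fluorine. Two members carry a ring with nitrogen in it, para to the attachment carbon in the 4-pyridyl member and meta to it in the 3-pyridyl member. Two members have no ring in the varied group. The fluoro member has a fluorine directly on the methylene carbon, and the dimethylcarbamoyl member has there an amide carbonyl carbon whose nitrogen bears two methyl groups.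

From these structures alone one would expect a definite ordering of the barriers. The forecaster reasoned that the diene would donate electron density into the carbonyl, and that the barrier would depend chiefly on how electron-poor the aldehyde was. It reasoned that the varied group would act through the saturated methylene carbon, mainly inductively. The fluoro member should then have the lowest barrier, since its fluorine would exert the strongest pull closest to C6. The pentafluorophenyl member should come next, and the 3,5-difluorophenyl member would stand third. The forecaster expected that the 4-pyridyl group would pull harder than the 3-pyridyl group, and that both would outdo a phenyl ring with one fluorine. The dimethylcarbamoyl member would fall between the two pyridyl members, and its donating nitrogen should offset part of its pull. The forecaster judged that a meta fluorine would act more strongly than a para fluorine, and that lone-pair donation would cancel part of the para fluorine's pull. The 3-fluorophenyl member should therefore stand below the 4-bromophenyl member, and the 4-fluorophenyl member would have the highest barrier.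

Now the energies. For the barriers, unless something else is named, an energy here is an electronic energy at ωB97M-V/def2-TZVP on geometries from B3LYP-D3(BJ)/def2-SVP in the gas phase and a barrier is counted from the separated molecules. Each member's transition state is the exo one; the endo paths are not compared here. On the sequence of the nine members, the blind forecast that the barriers would rise in the order the fluoro member, the pentafluorophenyl member, the 3,5-difluorophenyl member, the 4-pyridyl member, the dimethylcarbamoyl member, the 3-pyridyl member, the 3-fluorophenyl member, the 4-bromophenyl member and the 4-fluorophenyl member does not hold: in rising order of the barrier in electronic energy above the separated molecules at ωB97M-V/def2-TZVP//B3LYP-D3(BJ)/def2-SVP in the gas phase: the dimethylcarbamoyl member, 22.5 kcal/mol; the 3,5-difluorophenyl member, 23.6 kcal/mol, and the 4-bromophenyl member, 23.6 kcal/mol, and the 4-pyridyl member, 23.6 kcal/mol, and the 3-fluorophenyl member, 23.9 kcal/mol, and the 3-pyridyl member, 24.0 kcal/mol, and the 4-fluorophenyl member, 24.0 kcal/mol, and the fluoro member, 24.5 kcal/mol, about the same; the pentafluorophenyl member, 26.7 kcal/mol. Across the series the calculation finds a range of 4.2 kcal/mol between the lowest and the highest value of the barrier in electronic energy above the separated molecules at ωB97M-V/def2-TZVP//B3LYP-D3(BJ)/def2-SVP in the gas phase in the series. A second set of barriers comes straight from the functional used for the geometries, and it covers a range of 4.0 kcal/mol between the lowest and the highest value of the barrier in electronic energy above the separated molecules at B3LYP-D3(BJ)/def2-SVP in the gas phase in the series. One entry in that set is a 15.5 kcal/mol barrier in electronic energy above the separated molecules at B3LYP-D3(BJ)/def2-SVP in the gas phase for the dimethylcarbamoyl member. Another is a 19.5 kcal/mol barrier in electronic energy above the separated molecules at B3LYP-D3(BJ)/def2-SVP in the gas phase for the pentafluorophenyl member.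

Next come the atoms of the reacting carbonyl and the chlorine-bearing end. By convention here, the charges are IAO charges and the bond orders are of Wiberg's kind, in the IAO basis, at B3LYP-D3(BJ)/def2-SVP. For the carbonyl oxygen the optimised structures carry O9 with a charge of -0.45 e at the transition state of the dimethylcarbamoyl member, O9 with a charge of -0.44 e at the transition state of the 4-bromophenyl member and O9 with a charge of -0.41 e at the transition state of the pentafluorophenyl member. For the carbonyl carbon there is C6 with a charge of 0.14 e at the transition state of the fluoro member, C6 with a charge of 0.15 e at the transition state of the dimethylcarbamoyl member and C6 with a charge of 0.16 e at the transition state of the pentafluorophenyl member. At the diene end the values include C2 with a charge of -0.16 e at the transition state of the 4-bromophenyl member and C2 with a charge of -0.18 e at the transition state of the pentafluorophenyl member.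

The two new bonds at the saddle points give the last comparison. The optimised structures have 2.07 Å for C2-C6 and 2.00 Å for C3-O9 at the transition state of the dimethylcarbamoyl member and 2.11 Å for C2-C6 and 2.00 Å for C3-O9 at the transition state of the fluoro member. Among the groups with a ring there is C2-C6 measuring 2.09 Å at the transition state of the 3-fluorophenyl member, C2-C6 measuring 2.09 Å at the transition state of the 3,5-difluorophenyl member and C2-C6 measuring 2.09 Å at the transition state of the 4-pyridyl member. The list goes on with C2-C6 measuring 2.09 Å at the transition state of the 4-bromophenyl member, C2-C6 measuring 2.09 Å at the transition state of the 4-fluorophenyl member and C2-C6 measuring 2.09 Å at the transition state of the 3-pyridyl member. For the remaining ring the geometry has 2.15 Å for C2-C6 and 1.96 Å for C3-O9 at the transition state of the pentafluorophenyl member, and C2-C6 and C3-O9 are about equally far along at the transition state of the pentafluorophenyl member. In the calculation the transition state of the pentafluorophenyl member is central, and the transition state of the fluoro member is early. Does the C2-C6 distance at the transition state go along with the barrier?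

Among the nine members, in every pair that differs in both, the lower barrier in electronic energy above the separated molecules at ωB97M-V/def2-TZVP//B3LYP-D3(BJ)/def2-SVP in the gas phase goes with the shorter C2-C6 distance at the transition state; in six further pairs the barrier differs though that distance does not.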